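Exam question: for the step `CC(C)/[CH:7]=[CH:6]/[CH2:3][O:4][C:2](N(C)C)=[S:1]>>CC(C)[C@@H:7]([CH:6]=[CH2:3])[S:1][C:2](N(C)C)=[O:4]`, describe how it runs, from the drawn structures to its barrier and its end point.

When the allylic carbon chain passes from oxygen to sulfur, does the old carbon-oxygen bond give way ahead of the new carbon-sulfur bond, or the reverse?

The step drawn here, read from left to right, is a [3,3] rearrangement of an O-allylic thiono compound to the S-allylic thiolo compound, drawn as one step.

On the left, O4 links C2 to C3. C2 also carries the dimethylamino group and a double bond to S1. C3 is a methylene group joined to C6, and C6 is double-bonded to C7, which bears the isopropyl group. Two bonds are drawn as changing outright: S1-C7 forms and O4-C3 breaks. Around them, S1-C2 drops to a single bond and C2-O4 rises to a double bond, while C6-C7 drops to a single bond and C3-C6 rises to a double bond. The sulfur therefore ends up on C7, the carbon bearing the isopropyl group, and C3 becomes the methylene end of a terminal alkene.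

Does the path pause at an intermediate, and what does the saddle point look like? The saddle point, with a single imaginary frequency of 355i cm-1, holds the reacting atoms in a ring of six atoms, chair in shape. The optimised structure has lengths of 2.65 Å for S1-C7 and 1.92 Å for O4-C3 at the transition state. For scale, the same two bonds have an O4-C3 distance of 1.44 Å at the reactant end of the path and an S1-C7 distance of 1.87 Å at the product end of the path.

How far has each bond come? The bond orders are of Wiberg's kind, in the IAO basis and the charges are IAO charges, at B3LYP-D3(BJ)/def2-SVP. O4-C3 has covered 55% of the way to its product bond order at the transition state, while S1-C7 has covered 29% of the way to its product bond order. Along the path O4-C3 changes before S1-C7, and along the path the bonds change in one stage. On average the two forming and breaking bonds stand at 42% of their change in bond order at the transition state, and the transition state is central.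

What has happened to the bonds around C2 and along the carbon chain? Around C2 the saddle point carries C2-O4 with a bond order of 1.35 at the transition state and S1-C2 with a bond order of 1.27. Along the chain it carries C3-C6 with a bond order of 1.38 and C6-C7 with a bond order of 1.52.

Which heteroatom gathers electrons on the way to this point? For oxygen, the calculation sets a charge of -0.33 e on O4 at the reactant end of the path beside a charge of -0.44 e on O4 at the transition state. For sulfur, the pair is a charge of -0.31 e on S1 at the reactant end of the path and a charge of -0.26 e on S1 at the transition state.

How high is the climb, and where does the step end? Unless something else is named, an energy here is a free energy (harmonic, 1 atm) at B3LYP-D3(BJ)/def2-TZVP on geometries from B3LYP-D3(BJ)/def2-SVP in the gas phase and a barrier is counted from the minimum at the reactant end of the path. With the saddle point and the minima on both sides kept as optimised at B3LYP-D3(BJ)/def2-SVP, the barrier in free energy (harmonic, 1 atm) above the minimum at the reactant end of the path in the gas phase comes to 26.6 kcal/mol at B3LYP-D3(BJ)/def2-SVP, 29.7 kcal/mol at PBE0-D3(BJ)/def2-SVP, 31.6 kcal/mol at ωB97X-D/6-311+G(d,p), 32.5 kcal/mol at ωB97X-D/def2-TZVP and 25.4 kcal/mol at B3LYP-D3(BJ)/def2-TZVP. The step ends at a reaction energy of -4.9 kcal/mol at B3LYP-D3(BJ)/def2-TZVP//B3LYP-D3(BJ)/def2-SVP in the gas phase, in free energy (harmonic, 1 atm), between the minima at the two ends of the path.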